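`C[c:7]1[n:9][n:10][cH:1][n:3][n:6]1.COC[CH:11]=[CH2:8]`

A methyl group sits on C7 and a hydrogen on C1, and both carbons stand between ring nitrogens: C7 between N6 and N9, C1 between N3 and N10. That ring, `C[c:7]1[n:9][n:10][cH:1][n:3][n:6]1`, has six atoms, four of them nitrogen. In the partner `[CH2:8]=[CH:11]COC` the double bond links C8, a methylene end, with C11, which carries the methoxymethyl group. One saturated carbon stands between that double bond and the ether oxygen. As drawn, from left to right, this step is a Diels-Alder reaction of an azine with an alkene. For the bonds of this step, the bond orders are of Wiberg's kind, in the IAO basis and the charges are IAO charges.

The drawn structures pair the atoms plainly: C7 takes C8 and C1 takes C11, and C7-C8 and C1-C11 form as new bonds. C8-C11 drops to a single bond. N6-N3 and N9-N10 each rise to a double bond, while C7-N6, C7-N9, N3-C1 and N10-C1 each drop to a single bond. C7 keeps its methyl group, C1 keeps its hydrogen, and the methoxymethyl group stays on C11.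

From these structures alone, several things could be guessed. The forecaster reasoned that the ring would be electron-poor. It thought that the saturated carbon would insulate the double bond from the methoxy group, so that the alkene would act as an ordinary unactivated one. The barrier should then be moderate and should not be low.

The forecaster argued that the two ends of the ring would differ. C1, with only its hydrogen, should be the less shielded and more electrophilic end. C7 should be shielded by its methyl group, and that group should also donate electron density. C11 was thought to stabilize developing positive character better than C8. The forecaster concluded that C1-C11 would run ahead of C7-C8 on the way to the transition state.

The forecaster assumed that this difference would still leave a single transition state. No distinct intermediate should appear, and the forecaster expected one stage leading to the bicyclic adduct. Two new carbon-carbon bonds should make the step fairly exothermic. With the barrier it had in mind, the forecaster judged that the transition state would be central.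

For the energies that come next, barriers are counted from the complex of the two partners; unless something else is named they are given in electronic energy, in the gas phase, at B3LYP-D3(BJ)/def2-SVP. The blind forecast that the path would run in one stage holds: the path has a single stage.

The atoms to watch are the two pairs that end up bonded, C7 with C8 and C1 with C11. 50% into the stretch of the path in which the bonds change, the electronic energy at B3LYP-D3(BJ)/def2-SVP in the gas phase stands at 14.9 kcal/mol above the complex of the two partners; C7-C8 is 2.20 Å long (bond order 0.31), C1-C11 is 2.18 Å long (0.31).

Where does the transition state lie? The transition state lies at 54% of the stretch of the path in which the bonds change. The calculation finds a barrier of 15.1 kcal/mol in electronic energy above the complex of the two partners at B3LYP-D3(BJ)/def2-SVP in the gas phase, with a barrier of 17.4 kcal/mol in electronic energy above the complex of the two partners at ωB97M-V/def2-TZVP//B3LYP-D3(BJ)/def2-SVP in the gas phase beside it. The blind forecast of 22.0 kcal/mol for the barrier in electronic energy above the complex of the two partners at B3LYP-D3(BJ)/def2-SVP in the gas phase was 6.9 kcal/mol too high. The blind forecast that the transition state would be central does not hold: judged by how far the bond changes have come, the transition state is early.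

Do the two new carbon-carbon bonds change in turn, or as a pair? C1-C11 and C7-C8 are about equally far along at the transition state. Concerning the sequence, the blind forecast that C1-C11 would change before C7-C8 along the path does not hold: along the path C1-C11 and C7-C8 change together.

Beyond the saddle point, the same two pairs of atoms remain the thing to look at. 99% into the stretch of the path in which the bonds change, the electronic energy at B3LYP-D3(BJ)/def2-SVP in the gas phase stands at 10.8 kcal/mol below the complex of the two partners; C7-C8 is 1.67 Å long (bond order 0.88), C1-C11 is 1.67 Å long (0.87). The point at 99% of that stretch is not the path's end: its energy stands 5.7 kcal/mol above the minimum at the product end of the path. The calculation gives a -16.5 kcal/mol reaction energy in electronic energy between the minima at the two ends of the path at B3LYP-D3(BJ)/def2-SVP in the gas phase.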